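`CCC[C@@H]1C[C@H:7]2[CH:1]=[N:4][C@@H:6]1[N:8]=[N:5]2`

The bonds to be broken, C7-N5 and N8-C6, and the bonds whose order changes, C7-C1, N5-N8, C6-N4 and N4-C1, all stand in the labelled reaction `CCC[C@@H]1C[C@H:7]2[CH:1]=[N:4][C@@H:6]1[N:8]=[N:5]2>>CCC[C@@H]1C[CH:7]=[CH:1][N:4]=[CH:6]1.[N:5]#[N:8]`. As drawn, from left to right, this step is a retro-Diels-Alder loss of dinitrogen from the bicyclic adduct of an azine and an alkene. The reactant `CCC[C@@H]1C[C@H:7]2[CH:1]=[N:4][C@@H:6]1[N:8]=[N:5]2` has two bridgehead carbons, C7 and C6, each bearing one hydrogen, and three bridges of two atoms each join them. One bridge is the azo unit: N5 is bonded to C7, N8 is bonded to C6, and N5-N8 is a double bond. Another is the imine unit: C1, which bears one hydrogen, is bonded to C7, and N4, which bears no hydrogen, is bonded to C6, with N4-C1 as the double bond. The third bridge is saturated: a methylene carbon stands on C7, and a ring carbon bearing one hydrogen and a propyl chain stands on C6. The propyl chain is the single substituent on the bicycle, and neither of these two unlabelled ring carbons has a bond that changes. Any two bridges make a six-membered ring with the bridgeheads, and the ring of the azo and imine bridges runs through C7, C1, N4, C6, N8 and N5. Two bonds break, C7-N5 and N8-C6, and none forms. N5 and N8 depart as `[N:5]#[N:8]`, where N5-N8 is a triple bond. C7-C1 rises to a double bond, C6-N4 rises to a double bond, and N4-C1 drops to a single bond. No hydrogen changes its atom. New in the product `CCC[C@H]1[CH:6]=[N:4][CH:1]=[CH:7]C1` is a monocyclic six-membered ring, the ring of the imine and saturated bridges, now free of the azo bridge: C7 and C1 form its carbon-carbon double bond, and C6, still bearing its hydrogen, is now the imine carbon. The propyl-bearing carbon and the methylene carbon stay saturated.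

B3LYP-D3(BJ)/def2-SVP for energies, geometries and harmonic frequencies alike, an ideal gas at 298.15 K and 1 atm; in this class one molecule passes through the saddle point, and barriers count from the reactant at its lowest located minimum. From electronic to Gibbs free energy a barrier adds three changes: zero-point energy, thermal enthalpy, and entropy times minus the temperature. This reaction's barrier: 7.7 kcal/mol in electronic energy, 5.5 kcal/mol in free energy; the correction is -2.2 kcal/mol. The entropy term alone comes to -0.5 kcal/mol: a single molecule keeps its translation and nearly all its rotation on the way to the saddle point. Four in five of 214 counted reactions of the class show a correction from -2.4 kcal/mol to -1.9 kcal/mol, median -2.2 kcal/mol; here it lies inside that range. A margin of 0.3 kcal/mol around the electronic barrier less 2.2 kcal/mol took in at least four in five of these reactions: keep it for a further reaction. Here: 5.5 kcal/mol with the median correction, 5.5 kcal/mol by the calculation: 0.0 kcal/mol apart, inside the margin.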